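Start with what is drawn. The nitrile ylide is `[CH:3]#[N+:1][CH2-:5]`: C3 carries one hydrogen and a triple bond to N1, N1 carries the formal plus charge, and C5 is a methylene end with the formal minus charge. The alkene is `C/[CH:2]=[CH:6]\C1OCCO1`, drawn cis. C2 bears a methyl group and one hydrogen. C6 bears one hydrogen and a dioxolane ring, joined through the acetal carbon of that ring. Both ring oxygens sit on the acetal carbon, one atom away from C6.

Each partner has two reacting ends, so there are two ways to pair them. Path 2 is drawn as `[CH:3]#[N+:1][CH2-:5].C/[CH:2]=[CH:6]\C1OCCO1>>C[C@H:2]1[CH2:5][N:1]=[CH:3][C@H:6]1C1OCCO1`: C3-C6 forms and C5-C2 forms. Path 1 is drawn as `[CH:3]#[N+:1][CH2-:5].C/[CH:2]=[CH:6]\C1OCCO1>>C[C@@H:2]1[CH:3]=[N:1][CH2:5][C@@H:6]1C1OCCO1`: here C3-C2 forms and C5-C6 forms. In both cases C2-C6 drops to a single bond. The product ring has five atoms in each case, one of them nitrogen, with one carbon-nitrogen double bond. The products differ in what stands beside the methylene carbon C5: the methyl-bearing C2 in path 2, the dioxolane-bearing C6 in path 1.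

The forecaster judged the alkene to be nearly unpolarised. The forecaster reasoned that C3 would be the nucleophilic, carbene-like end of the ylide. The forecaster argued that the methyl group should let C2 tolerate developing positive character, which would make C2 the electrophilic end. The forecaster thought that C6 would keep the larger share of the alkene's electron density, and that it would avoid positive charge next to the acetal oxygens. Pairing C3 with C2 and C5 with C6 would then be the electronic match. The forecaster argued that the larger dioxolane group would sit better beside the methylene end C5 than beside the carbon becoming the imine carbon. The forecaster expected that path 1 would have the lower barrier. It guessed a figure for the gap as well.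

Now the energies: what follows is electronic energy at ωB97M-V/def2-TZVP on geometries from B3LYP-D3(BJ)/def2-SVP in the gas phase, with each barrier counted from the separated molecules, wherever nothing else is named. The blind forecast that path 1 would have the lower barrier holds: the barrier in electronic energy above the separated molecules at ωB97M-V/def2-TZVP//B3LYP-D3(BJ)/def2-SVP in the gas phase on path 1, 6.1 kcal/mol, is lower than that on path 2, 7.3 kcal/mol. On the size of the gap, the blind forecast of 1.5 kcal/mol for the gap by which path 1 would lie below the other, both barriers taken in electronic energy above the separated molecules at ωB97M-V/def2-TZVP//B3LYP-D3(BJ)/def2-SVP in the gas phase, came out 0.3 kcal/mol too large, which counts as a hit. Setting the two barriers side by side, the barrier in electronic energy above the separated molecules at ωB97M-V/def2-TZVP//B3LYP-D3(BJ)/def2-SVP in the gas phase of path 2 lies 1.2 kcal/mol above that of path 1; path 1 is favoured over path 2, of the paths computed.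

Next, the saddle points themselves. How far has each new bond come? For that question, the bond orders are of Wiberg's kind, in the IAO basis, at B3LYP-D3(BJ)/def2-SVP. Start with path 2: C3-C6 has made 22% of its change in bond order at the transition state of path 2, and C5-C2 has made 23% of its change in bond order. C5-C2 and C3-C6 are about equally far along at the transition state of path 2. Turning to path 1, C3-C2 has made 24% of its change in bond order at the transition state of path 1, and C5-C6 has made 23% of its change in bond order. C3-C2 and C5-C6 are about equally far along at the transition state of path 1. Across the pair, the transition state is early in both paths. The two paths are about the same in the mean share of their change in bond order that the two forming bonds have made and the synchronicity, all at the transition state. What differs in these lines is the pairing of atoms, C3 with C6 on one path and C3 with C2 on the other.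

At the product end of each path, the reaction energy in electronic energy between the separate, relaxed molecules of the two sides at ωB97M-V/def2-TZVP//B3LYP-D3(BJ)/def2-SVP in the gas phase on path 1, -78.2 kcal/mol, and that on path 2, -78.3 kcal/mol, are about the same. For the method behind the geometries, the barrier in electronic energy above the separated molecules at B3LYP-D3(BJ)/def2-SVP in the gas phase on path 2, 4.4 kcal/mol, is higher than that on path 1, 3.2 kcal/mol.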